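`C#CC[CH2:3][NH:1][CH:2]=O`

Which bonds have to be made and broken among N1, C2, C3 and H3? Look at the reaction as drawn: `C#CC[CH2:3][NH:1][CH:2]=O>>[H]/[N:1]=[CH:3]\CC#C.O=[CH2:2]`. A class here gathers steps in which the same bonds change; in this step a carbon-hydrogen bond forms, a carbon-hydrogen bond breaks, a carbon-nitrogen bond breaks and a carbon-nitrogen single bond becomes a double bond; its fellow members are steps that start from one molecule, from two public data sets, recomputed here. In the steps of one class the same bonds change and the same ones share an atom; the members have at most 10 non-hydrogen atoms.

Now take the drawing atom by atom. What is the reactant? It is a formamide: C2 carries the carbonyl oxygen and a hydrogen of its own, and it is bonded to N1. N1 bears one hydrogen and a chain of four carbons, with C3 as the methylene next to nitrogen. C3 holds two hydrogens, one of them H3, and its other neighbour is a second methylene, which carries the terminal alkyne. Which hydrogen is in play? H3, on C3. You break C3-H3 and form C2-H3 in the same step, and you break C2-N1, the amide bond. At the saddle point the reacting atoms C2, N1, C3 and H3 form a ring of four atoms. What do you get? Two molecules. One is an imine: N1-C3 rises to a double bond, N1 bears one hydrogen, and C3 bears one hydrogen and the methylene with the alkyne. The other is formaldehyde, with the former H3 on C2.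

In this class one molecule passes through the saddle point; its barriers here are measured from the minimum at the reactant end of the path, at B3LYP-D3(BJ)/def2-SVP, gas phase, on that level's own geometries and harmonic frequencies. To the electronic barrier is added the change in zero-point energy, the energy that a molecule's vibrations keep even at absolute zero. The electronic barrier of this step, 88.7 kcal/mol, becomes 84.1 kcal/mol with zero-point energy: the correction amounts to -4.6 kcal/mol. Counted over 83 of the class's steps, the correction has a median of -4.1 kcal/mol; the middle four fifths reach from -5.1 kcal/mol to -3.6 kcal/mol; the step told here lies inside that range. An estimate for a further step of the class: its electronic barrier with 4.1 kcal/mol taken off, give or take 1.0 kcal/mol; at least four counted steps in five bear that out. The rule's answer for this step is 84.6 kcal/mol, the calculated barrier 84.1 kcal/mol; they part by 0.5 kcal/mol: inside the margin.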